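Five reacting atoms make up the ring at the saddle point in which the bonds change, and you can find all five by their labels in the reaction as drawn: `C[Si](C)(C)[N:3]=[N+:8]=[N-:9].CC[C:1]#[CH:4]>>CC[c:1]1[n:9][n:8][n:3]([Si](C)(C)C)[cH:4]1`. As drawn, from left to right, this step is a 1,3-dipolar cycloaddition of an azide to an alkyne. Which atoms are they? Three are the nitrogens of the azide and two are the carbons of the alkyne's triple bond.

Take the azide first: `C[Si](C)(C)[N:3]=[N+:8]=[N-:9]` is trimethylsilyl azide, and its chain of nitrogens runs N3, N8, N9. N3 is the end that carries silicon, and that silicon bears three methyl groups. N3 is drawn with a double bond to N8, and N8 with a double bond to N9. N8 has the formal plus charge; N9 has the formal minus charge and carries no substituent.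

And the alkyne? `[CH:4]#[C:1]CC` is a terminal alkyne of four carbons. C1 carries an ethyl group, C4 carries a hydrogen, and C4-C1 is the triple bond.

Which end of the azide bonds to which carbon? As drawn, N3-C4 forms and N9-C1 forms. That makes two new bonds, one from each end of the nitrogen chain. What about the three bonds that are already there? N3-N8, N8-N9 and C4-C1 all remain as links between their atoms, and none of them breaks. Drawn as double, double and triple in the reactants, they are ring bonds in the product.

In the product `CC[c:1]1[cH:4][n:3]([Si](C)(C)C)[n:8][n:9]1`, N8 and N9 are free of formal charge, and the new ring is a triazole with the trimethylsilyl group on N3, the hydrogen on C4 and the ethyl group on C1.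

Both barriers count from the separated molecules, at B3LYP-D3(BJ)/def2-SVP, with geometries and harmonic frequencies of that level, as ideal gases at 298.15 K and 1 atm each; in this class two molecules meet at the saddle point. The Gibbs free energy of activation is the electronic barrier plus the changes in zero-point energy and thermal enthalpy, plus the entropy term, which is minus the temperature times the change in entropy. The barrier goes from 17.2 kcal/mol in electronic energy to 29.8 kcal/mol in free energy: by +12.6 kcal/mol. By itself the entropy term is +12.4 kcal/mol: two molecules that moved freely are one unit at the saddle point, and that motion is now vibration. 132 reactions of the class are counted: their median correction is +12.4 kcal/mol, and four of five run from +11.5 kcal/mol to +14.1 kcal/mol; here it lies inside that range. Among these reactions a correction of +12.4 kcal/mol brought the electronic barrier to the one in free energy, within a margin of 1.7 kcal/mol, in at least four cases in five. For this reaction the sum is 29.6 kcal/mol, the computed barrier 29.8 kcal/mol: a gap of 0.2 kcal/mol, inside the margin.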